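What changes in this step, atom by atom?

An oxazole ring stands at one end of a two-carbon chain and a formate ester group at the other: `c1coc([CH2:4][CH2:3][O:1][CH:2]=[O:6])n1>>[OH:6][CH:2]=[O:1].c1coc([CH:4]=[CH2:3])n1`. The step drawn here, read from left to right, is an ester pyrolysis (syn elimination of an acid from a carboxylic or carbonic ester).

The reactant, `[O:6]=[CH:2][O:1][CH2:3][CH2:4]c1ncco1`, is a single molecule. C4 is the chain carbon bonded to the ring, at the ring carbon that lies between the ring oxygen and the ring nitrogen, and it carries two hydrogens, of which H4 is the one that reacts. C3 also carries two hydrogens and is bonded to O1, the ester oxygen. O1 is bonded to C2, the formyl carbon, which bears one hydrogen and a double bond to O6.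

The product side holds two molecules: formic acid, `[O:1]=[CH:2][OH:6]`, and the oxazole with a vinyl group on that same ring carbon, `[CH2:3]=[CH:4]c1ncco1`. The new bond is H4-O6: H4 passes from C4 to O6, the carbonyl oxygen of the ester. H4-C4 breaks, and C3-O1 breaks. C4-C3 rises to a double bond, the vinyl group of the product. O1-C2 rises to a double bond, and C2-O6 drops to a single bond. In formic acid, O1 is the carbonyl oxygen and O6 the hydroxyl oxygen.

One set of geometries, optimised at B3LYP-D3(BJ)/def2-SVP, serves both levels; by reaction energy is meant the difference between the separate, relaxed molecules of the two sides; all energies are electronic energies in the gas phase. At B3LYP-D3(BJ)/def2-SVP this step's reaction energy is 17.0 kcal/mol; at B3LYP-D3(BJ)/def2-TZVP it is 12.1 kcal/mol: the reaction energy shifts by -4.9 kcal/mol. Within the class, over 220 counted steps, the same change of level shifts the reaction energy by -5.3 kcal/mol in the median, by -6.3 kcal/mol to -4.7 kcal/mol in eight of ten; this step is among those counted and lies inside that span. For a further step of this class, the class's rule gives that step's reaction energy at B3LYP-D3(BJ)/def2-TZVP as the one at B3LYP-D3(BJ)/def2-SVP less 5.3 kcal/mol, give or take 1.0 kcal/mol (how far that span reaches from its median); what the margin covers is the shift's spread among the counted steps, not the error of either level. Worked on this step, 17.0 kcal/mol less 5.3 kcal/mol makes 11.7 kcal/mol, where B3LYP-D3(BJ)/def2-TZVP gives 12.1 kcal/mol, a gap of 0.4 kcal/mol, inside the margin.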